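What has to happen for `C[C@H:8](OC(F)(F)F)[C:1](=O)[CH:5]=[N+:6]=[N-:9]>>C[C@H:8](OC(F)(F)F)[CH:5]=[C:1]=O.[N:6]#[N:9]` to go, and how high is the barrier?

Start with the bonds. C8-C5 forms, C8-C1 breaks and C5-N6 breaks, so one bond forms and two break.

Now read the left side atom by atom. C1 is the carbonyl carbon: it carries the oxygen and stands between C8 and C5. C8 is the stereocentre, with a methyl group, a hydrogen and the trifluoromethoxy group on it. C5 carries a hydrogen and the diazo group: it is double-bonded to N6, and N6 is double-bonded to N9, with a formal plus charge on N6 and a formal minus charge on N9.

Then go to the right side and follow the same atoms. C5 begins with a hydrogen, C1 and N6 as neighbours and ends with a hydrogen, C1 and C8, so it trades a nitrogen for a carbon. C1 begins with three neighbours and ends with two, the oxygen and C5, with a double bond to each: that is the ketene. C1-C5, single on the left, rises to a double bond. N6 and N9 leave as a nitrogen molecule, and N6-N9 is drawn as a triple bond there. Neither product carries a formal charge.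

C8 keeps its methyl group, its hydrogen and its trifluoromethoxy group, and as drawn its handedness stays the same, with C5 standing where C1 stood. So the carbon skeleton changes by a shift of C8 onto the neighbouring carbon, and that carbon is the one that gives up the nitrogen.

All of these changes belong to the same step, and one saddle point connects the two ends of it. The height of that saddle point is the next question.

No structure was relaxed in a solvent: each number there rests on single points at the gas-phase geometries and is set against the gas phase; energies are electronic, at B3LYP-D3(BJ)/def2-SVP, the barrier counted from the minimum at the reactant end of the path; 0.5 kcal/mol or less counts as about the same. The calculation gives this step a barrier of 45.4 kcal/mol in the gas phase. Acetonitrile lowers the barrier by 0.1 kcal/mol in the conductor-like model and raises it by 0.4 kcal/mol in SMD: both count as about the same as in the gas phase. Toluene lowers the barrier by 0.1 kcal/mol in the conductor-like model and raises it by 0.9 kcal/mol in SMD: the first counts as about the same as in the gas phase. Acetonitrile and toluene leave the barrier about where the other does, 0.0 kcal/mol apart, both in the conductor-like model. By charge is meant the IAO charge. The labelled atoms are C8, the stereocentre; C1, the carbonyl carbon; C5, the carbon of the diazo group; and the nitrogens N6 and N9: at them C8-C5 forms, C8-C1 and C5-N6 break, C1-C5 rises to a double bond, and N6-N9 is drawn as a triple bond in the product. At the transition state the labelled atoms bear 0.28 e less charge, signs aside, than at the reactant end of the path. Of every 100 steps computed alike whose labelled atoms bear over 0.10 e less charge, signs aside, at the transition state, acetonitrile in the conductor-like model lowers the barrier in 31, leaves it about the same in 36 and raises it in 33: this step is one of the 36 with about the same barrier; in SMD acetonitrile leaves this step's barrier about the same. On the same geometries the more reliable ωB97M-V/def2-TZVP gives this step a gas-phase barrier of 37.0 kcal/mol.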